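In `Cl[Si:1]Cl.COc1ccccc1[SiH:2](C)C>>COc1ccccc1[Si:2](C)(C)[SiH:1](Cl)Cl`, Si1 carries two chlorine atoms and nothing else, while Si2 carries two methyl groups, H2 and a benzene ring, and the ring carbon next to the one bearing Si2 carries a methoxy group. Si1 has two neighbours as drawn and Si2 has four; in the product, Si1 has four as well. The step drawn here, read from left to right, is an insertion of a silylene into the Si-H bond of a hydrosilane. Two bonds form, Si1-Si2 and Si1-H2, and one breaks, Si2-H2.

Three things stay open. How high does the saddle point lie? How far does that height move when the kind of energy changes? And how far does it move when the count begins somewhere else?

Here the level is ωB97M-V/def2-TZVP//B3LYP-D3(BJ)/def2-SVP in the gas phase, energies are told in electronic energy and a barrier is measured from the separated molecules, save where something else is named. The calculation finds a barrier that comes to 11.2 kcal/mol in electronic energy above the separated molecules at ωB97M-V/def2-TZVP//B3LYP-D3(BJ)/def2-SVP in the gas phase.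

Now the kind of energy changes, one term at a time. Zero-point energy comes in first, and the step has a barrier that comes to 11.5 kcal/mol in electronic energy with zero-point energy above the separated molecules at ωB97M-V/def2-TZVP//B3LYP-D3(BJ)/def2-SVP in the gas phase. The enthalpy of activation is the difference in enthalpy between the transition state and the starting species, the heat taken up at constant pressure in reaching the saddle point. In that kind of energy, the computed step shows a barrier that comes to 11.3 kcal/mol in enthalpy above the separated molecules at ωB97M-V/def2-TZVP//B3LYP-D3(BJ)/def2-SVP in the gas phase. Free energy is the next kind on the way, and here the step has a barrier that comes to 23.8 kcal/mol in free energy (harmonic, 1 atm) above the separated molecules at ωB97M-V/def2-TZVP//B3LYP-D3(BJ)/def2-SVP in the gas phase. The treatment of the low modes is then varied, and the calculation arrives at a barrier that comes to 24.7 kcal/mol in free energy (low modes after Grimme, 1 atm) above the separated molecules at ωB97M-V/def2-TZVP//B3LYP-D3(BJ)/def2-SVP in the gas phase. The standard state is the last term to vary, and the step then stands at a barrier that comes to 22.8 kcal/mol in free energy (low modes after Grimme, 1 M) above the separated molecules at ωB97M-V/def2-TZVP//B3LYP-D3(BJ)/def2-SVP in the gas phase.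

From where is the barrier counted? Counted from the complex of the two partners the barrier in electronic energy at B3LYP-D3(BJ)/def2-SVP in the gas phase is 13.3 kcal/mol higher than counted from the separated molecules. The depth of the complex is no sharp number here: in a double-zeta basis close partners borrow each other's basis functions, and that lowers both the complex and the transition state by a few kcal/mol against the separated molecules. What height does the saddle point have on that second count? The computed path has a barrier that comes to 18.8 kcal/mol in electronic energy above the complex of the two partners at ωB97M-V/def2-TZVP//B3LYP-D3(BJ)/def2-SVP in the gas phase.

Where does the step lead? It ends at `COc1ccccc1[Si:2](C)(C)[SiH:1](Cl)Cl`, with Si1 bearing Si2, the former H2 and both chlorine atoms. The step has a reaction energy that comes to -27.0 kcal/mol in electronic energy between the minima at the two ends of the path at B3LYP-D3(BJ)/def2-SVP in the gas phase. The path shows a reaction energy that comes to -28.5 kcal/mol in electronic energy between the minima at the two ends of the path at ωB97M-V/def2-TZVP//B3LYP-D3(BJ)/def2-SVP in the gas phase.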